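`[Cu:5]<-1([B:4]2OCCO2)(<-[C:1]2N(C=CN2c2c(C)cccc2C)c2c(C)cccc2C)<-[CH:2](CN2CCc3c(cccc3)[C@H]2c2ccccc2)=[CH2:3]1`

The organic partner is an allyl amine, its nitrogen part of a tetrahydroisoquinoline ring that carries a phenyl group, and its alkene C2-C3 sits on Cu5. You asked what the copper does with this alkene, and here is the whole step: `[Cu:5]<-1([B:4]2OCCO2)(<-[C:1]2N(C=CN2c2c(C)cccc2C)c2c(C)cccc2C)<-[CH:2](CN2CCc3c(cccc3)[C@H]2c2ccccc2)=[CH2:3]1>>[Cu:5](<-[C:1]1N(C=CN1c1c(cccc1C)C)c1c(cccc1C)C)[C@H:2](CN1[C@H](c2ccccc2)c2ccccc2CC1)[CH2:3][B:4]1OCCO1`. An arrow shows a ligand atom that lends electrons to the metal, and arrows from neighbouring carbons stand for one side-on hold. Look first at the metal, where the alkene has company. The ligands on Cu5 at the start include a dixylyl imidazolylidene carbene and a boryl group. The boron B4 belongs to a ring closed by an ethylene glycol unit, and that ring travels intact. Now compare the end structure with the start: Cu5 keeps the carbene and holds C2, while C3 carries the boryl group and the amine stays on its carbon chain. Which atoms have changed partners? In the drawing C3-B4 forms while Cu5-B4 and Cu5-C3 break. What happens here is the shift of a boryl group from copper to the end carbon of a bound alkene. The drawing still leaves some matters open. Which spin state does the complex take? All three points were computed with paired spins, as a singlet. What about the opposite placement of metal and boron on the alkene? The direction of addition was fixed by the drawing and not chosen by the calculation, and the direction with Cu5 on C3 is not covered here. Does anything else in the molecule react? No other reactive group of the molecule was tried. Before we read the shape, here is where the figures come from. The neural network potential OrbMol v2 produced the coordinates and energies; OrbMol v2 approximates ωB97M-V/def2-TZVPD, and a small network taught at that level on like steps corrected geometries and energies alike. Begin with the bonds around the metal. Cu5-B4 is 2.04 Å in the reactant form and 2.05 Å in the transition structure. Cu5-C3 passes from 2.04 Å in the reactant form to 1.98 Å at the transition state and to 2.92 Å in the product form. Then follow the alkene carbons and the carbene. Cu5-C2 runs from 2.11 Å through 2.00 Å at the saddle point to 1.95 Å, and C2-C3 goes from 1.38 Å through 1.49 Å in the transition state to 1.55 Å. At the transition state Cu5-C1 reads 1.88 Å; it is 1.97 Å in the reactant form and 1.93 Å in the product form. What does the new bond look like at the end? C3-B4 is 1.56 Å in the product form. The saddle-point length of C3-B4 is left out, as the method fixes it less well. And what does the passage cost in energy? Barriers count from the first minimum, in gas-phase electronic energy. The path crosses a saddle point 13.9 kcal/mol above the start. The path was followed from a single starting conformer. The step ends 20.0 kcal/mol below its start. That leaves a return barrier of 33.9 kcal/mol. The electronic energies hold no zero-point energy. Just this step of the cycle was calculated.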